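Begin at the reactant end of the path, where no bond has started to change yet. The reaction as drawn is `C/[CH:7]=[S+:1]/[O-:6].CC(C)(C)C(=O)[CH:8]=[CH2:5]>>CC(C)(C)C(=O)[C@H:8]1[C@H:7](C)[S:1][O:6][CH2:5]1`. As drawn, from left to right, this step is a 1,3-dipolar cycloaddition of a sulfine (a thiocarbonyl oxide) to an alkene.

What does the sulfine bring to the reacting atoms? Its chain of three atoms runs C7, S1, O6. C7 is the carbon end: it bears a methyl group and one hydrogen, and a double bond joins it to S1. S1 carries the formal positive charge and bears no group of its own, only C7 and O6. O6 is the terminal oxygen, joined to S1 alone, and it carries the formal negative charge.

And the alkene? Its two carbons are C8 and C5, joined by a double bond. C5 is a bare methylene end with two hydrogens and no other group. C8 bears one hydrogen and the carbonyl group of a ketone, and the carbonyl carbon in turn bears a tert-butyl group.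

Which atoms meet? Two bonds form. C7-C8 joins the carbon end of the sulfine to the alkene carbon that bears the carbonyl group. O6-C5 joins the terminal oxygen to the methylene end. None of the drawn bonds breaks. C7-S1 drops to a single bond, and C8-C5 drops to a single bond.

What stands at the product end? A ring of five atoms, drawn in the order C8, C7, S1, O6, C5 and back to C8, with no formal charge left on S1 or O6. The methyl group stays on C7. The carbonyl group, with its tert-butyl group, stays on C8. These two ring carbons are neighbours, and each has a drawn configuration. C5 is now a methylene group between O6 and C8.

And between the two ends? The path passes a saddle point, exo and with the ketone's carbonyl group s-cis to the C8-C5 double bond, where the reacting atoms form a ring of five atoms. From it the path was followed down to both ends: to the two partners on one side, to the product on the other.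

Energies are electronic, at B3LYP-D3(BJ)/def2-SVP in the gas phase, counted from the complex of the two partners; how far a bond has come means the share made of its change in Wiberg bond order between the path's two ends. The barrier comes to 14.2 kcal/mol, the reaction energy to -32.5 kcal/mol. The saddle point in numbers: C7-C8 2.39 Å (bond order 0.31) and O6-C5 1.92 Å (bond order 0.45). There the two forming bonds have come 38% of their way on the mean; in its class, 299 steps computed alike, the median is 37% and eight of ten lie between 33% and 39%: this step lies at the upper edge of that span, within a point of its end. Cut in two at their median reaction energy, -30.6 kcal/mol, these steps part so: the more downhill half has its saddle points at a median of 36%, the other half at 38%: in this class the bonds have come less far at the saddle points of the more downhill steps; this step is of the more downhill half. From class to class: of the 87 classes computed alike, the third whose median reaction energies are the most downhill (-107.9 kcal/mol to -31.5 kcal/mol) has its classes' saddle points at a median of 27%, the middle third 39%, the third at the uphill end (-9.5 kcal/mol to +39.7 kcal/mol) 51%; this step's class, at -30.6 kcal/mol, is of the middle third; for related steps textbooks know this direction, the more downhill the earlier the saddle point, as the Hammond postulate. On a next step of this step's class allow for 4 points to either side of the class's median: eight of ten or more of its steps lie within that; less far the more downhill that next step is. A basis as small as def2-SVP describes oxidised sulfur poorly. On the same geometries the more reliable ωB97M-V/def2-TZVP gives this step a barrier of 22.2 kcal/mol and a reaction energy of -28.2 kcal/mol. At ωB97M-V/def2-TZVP the median reaction energy for this step's class would be about -27 kcal/mol in place of -30.6 kcal/mol.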